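How high is the barrier in `o1nc(-c2ccc(cc2)Cl)cc1COC([C@@]([O-:7])([NH+:8]1CCCC1)OCC(F)(F)F)(C)C.[nH:6]1[c:9](=[O:3])cccc1>>O([C@](C(C)(C)OCc1cc(-c2ccc(Cl)cc2)no1)([OH:7])[N:8]1CCCC1)CC(F)(F)F.[OH:3][c:9]1cccc[n:6]1`, and where do H6 and H8 stand at the saddle point?

At first sight the forecaster thought that the pyridone would ferry protons between the two charged centres of the substrate. In kind, the step is a proton relay via 2-pyridone that turns a zwitterionic tetrahedral adduct into the neutral one.

Let us read the drawing together. In the substrate, O7 bears a formal negative charge, while N8 bears a formal positive charge and carries H8. In the pyridone, H6 is bonded to N6, and O3 is double-bonded to C9. Two bonds form, O7-H6 and H8-O3, and two break, N8-H8 and N6-H6. O3-C9 drops to a single bond.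

What can be reasoned from the structures alone? The forecaster reasoned that the charge-separated substrate would be very unstable in the gas phase. It reasoned that the alkoxide would be a powerful base and the ammonium a good acid. It thought that neutralising both charges should release a lot of energy, even after paying for what it mistook for the less favoured tautomer; in the gas phase the free hydroxypyridine is in fact slightly more stable than the pyridone. It argued that a strongly downhill step should have a low barrier. It assumed that little heavy-atom motion would be needed.

The forecaster reasoned that the alkoxide would pull hardest on H6. H6 should stand at the middle between N6 and O7 or somewhat past it. It expected negative charge to build on the amide unit as H6 left, and that should make O3 more basic. The forecaster judged the carbonyl oxygen of the neutral pyridone to be only a modest base. H8 should therefore sit closer to N8 at the transition state, with H8-O3 a short contact and no formed bond.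

Now to the calculation. The origin of structures and energies is the neural network potential OrbMol v2. Numbers mean gas-phase electronic energy, counted from the reactant-side minimum; in that minimum the molecules lie together as a single complex.

The calculation assigns the step a reaction energy of -0.9 kcal/mol between the path's two minima, where the products stay together as one complex. At this level and between these minima, the step releases less energy than the forecaster expected. The climb comes out as a 5.0 kcal/mol barrier. The blind guess of 3.0 kcal/mol for the barrier came out 2.0 kcal/mol too low. The start is one located arrangement of the partners, in one conformer, which need not be the lowest.

Next comes H6. In the reactant H6 is bonded to N6, with N6-H6 at 1.05 Å at the reactant end of the path. The saddle point has an N6-H6 length of 1.38 Å in the transition state beside O7-H6 at 1.14 Å at the saddle. The guess of 1.20 Å for O7-H6 proved 0.06 Å too long. In the product, the former H6 sits on O7, with O7-H6 of length 0.99 Å at the product end.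

How far have the bonds changed at the saddle point? GFN2-xTB gave the Wiberg bond orders. Around H6 the structure has O7-H6 with a bond order of 0.52 at the saddle and N6-H6 with a bond order of 0.34. Around H8 it has N8-H8 with a bond order of 0.68 and H8-O3 with a bond order of 0.19. The ring of the pyridone contributes O3-C9 with a bond order of 1.41.

Last comes H8, in lengths. The product has the former H8 on O3, with H8-O3 at 1.00 Å at the product end of the path. The reactant has H8 on N8, with an N8-H8 separation of 1.04 Å at the path's start. The saddle point has N8-H8 at 1.10 Å at the transition state beside H8-O3 measuring 1.49 Å at the saddle. The guess of 1.40 Å for H8-O3 lay 0.09 Å too short. The potential imitates ωB97M-V with def2-TZVPD. To match DFT on like steps, the energy of the saddle point was lowered by three tenths of a kcal/mol. Zero-point energy is missing from the electronic energies, and a hydrogen moves in this step.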